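Look at what sits around the atoms that react in `C/[N:6]=[C:4](\C(F)(F)F)[CH-:2][N+:8]#[C:7]C(F)(F)F>>C[n:6]1[c:4](C(F)(F)F)[cH:2][n:8][c:7]1C(F)(F)F`: C7 carries a trifluoromethyl group, N6 a methyl group, and C4, the neighbour of N6, a second trifluoromethyl group. As drawn, from left to right, this step is a ring closure of a C-imidoyl nitrile ylide to an imidazole. The reactant is an open chain with no ring in it. N6 is double-bonded to C4, C4 is singly bonded to C2, C2 is singly bonded to N8, and N8 is triple-bonded to C7. C2 carries one hydrogen and a formal negative charge, and N8 carries a formal positive charge. C7 has two neighbours, N8 and the carbon of its trifluoromethyl group. N6 also has two neighbours, C4 and the methyl carbon. The product is a neutral imidazole, a five-membered ring. The one new bond is C7-N6, which closes that ring and gives both of its atoms a third neighbour. No bond breaks. Write the product with alternating single and double bonds and the rest of the change can be read off the drawing: C4-N6 drops to a single bond, C2-C4 rises to a double bond, and C7-N8, the triple bond of the reactant, becomes a double bond of the ring. Each reaction energy is taken between the reactant and the product, each at its lowest located minimum; all energies are electronic energies in the gas phase; the geometries come from B3LYP-D3(BJ)/def2-SVP and stay the same at both levels. For this step the calculation gives a reaction energy of -72.0 kcal/mol at M06-2X/def2-TZVP and of -73.1 kcal/mol at ωB97M-V/def2-TZVP; that is a shift of -1.1 kcal/mol. Over 77 counted steps of this class, the same change of level shifts the reaction energy by -1.7 kcal/mol in the median, by -2.6 kcal/mol to -1.3 kcal/mol in eight of ten; this step, one of those counted, lies over that span. For a further step in this class, the class's rule gives that step's reaction energy at ωB97M-V/def2-TZVP as the one at M06-2X/def2-TZVP less 1.7 kcal/mol, usually to within 0.9 kcal/mol, that span's farthest reach from its median; the margin tells how well the one level can stand in for the other in this class, not how accurate either is; 0.9 kcal/mol of margin on a median of 1.7 kcal/mol is more than half: what carries to a further step is the direction of the shift more than its size. Applied to this step, the rule turns -72.0 kcal/mol into -73.7 kcal/mol (less 1.7 kcal/mol); at ωB97M-V/def2-TZVP the calculation gives -73.1 kcal/mol; the difference, 0.6 kcal/mol, is inside the margin; if the 1.7 kcal/mol is left out, the gap comes to 1.1 kcal/mol; a step beyond the span's end nearer the median can still lie inside the margin, which is the span's longer side.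

How often such an estimate holds was counted on some computed cases of the class; for further cases it may hold less often.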